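What happens, bond by bond, when this furan compound gives off carbon dioxide, and how high is the barrier?

Take the reaction as drawn: `CC(C)(C)Oc1cc[c:7](-[c:9]2[n:5][o:1][c:4](=O)[o:8]2)o1>>CC(C)(C)Oc1cc[c:7]([N:5]=[C:9]=[O:8])o1.O=[C:4]=[O:1]`. On the left stands a furan ring with two substituents, one on each of the carbons next to the ring oxygen. One of these carbons carries a tert-butoxy group, joined through its oxygen. The other is C7, and C7 carries a second ring through its bond to C9.

That second ring has five members. It runs C9, N5, O1, C4, O8 and back to C9, so it holds two carbons, one nitrogen and two oxygens. C9 is joined to N5 by a double bond, and C4 bears a carbonyl oxygen outside the ring, which gives C4 three oxygen neighbours.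

On the right stand two molecules. One is the isocyanate `CC(C)(C)Oc1ccc(N=C=O)o1`, with the furan ring and the tert-butoxy group as they were. The other is carbon dioxide, `O=[C:4]=[O:1]`, built from C4, O1 and the carbonyl oxygen.

Now read the two sides atom by atom. C7 holds C9 on the left and N5 on the right, so C7-C9 breaks and C7-N5 forms. The second ring is gone on the right: N5-O1 breaks and C4-O8 breaks. C9 keeps N5 and O8, and C9-O8 rises to a double bond, which gives the chain N5, C9, O8 of the isocyanate. On the departing fragment, O1-C4 rises to a double bond. These changes belong to one step, and the next question is how high its barrier stands.

Energies are electronic, at B3LYP-D3(BJ)/def2-SVP; the barrier is counted from the minimum at the reactant end of the path; each number in a solvent rests on single points at the gas-phase geometries and is set against the gas phase; 0.5 kcal/mol or less counts as about the same. For this step the calculation finds a barrier of 36.9 kcal/mol in the gas phase. The conductor-like model lowers the barrier by 3.1 kcal/mol in acetonitrile and lowers it by 1.6 kcal/mol in toluene. SMD lowers the barrier by 3.3 kcal/mol in acetonitrile and lowers it by 1.7 kcal/mol in toluene. For each solvent the two continuum models, the conductor-like one and SMD, give barriers within 0.5 kcal/mol of each other. The charges are IAO charges. The labelled atoms are C7 on the furan ring and C9, N5, O1, C4 and O8 of the ring it carries; at them C7-N5 forms, C7-C9, N5-O1 and C4-O8 break, C9-O8 rises to a double bond and O1-C4 rises to a double bond. Signs aside, the labelled atoms bear 0.39 e more charge at the transition state than at the reactant end of the path. Of every 100 steps computed alike whose labelled atoms bear over 0.10 e more charge, signs aside, at the transition state, acetonitrile in the conductor-like model lowers the barrier in 62, leaves it about the same in 21 and raises it in 17: this step is one of the 62 with the lower barrier; in SMD acetonitrile lowers this step's barrier.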